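Which way round does the aldehyde add to this diene, and what barrier does each way have?

Start with what the drawing tells you. The diene is `C/[CH:4]=[CH:1]/[CH:2]=[CH2:3]`. Its terminal carbon C4 carries a methyl group, and the other terminal carbon, C3, is a bare methylene end. The aldehyde is `c1coc(C[CH:8]=[O:6])n1`. Here C8 carries one hydrogen and a methylene group joined to an oxazole ring, and O6 is double-bonded to C8.

Now look at which ends can meet. The two ends of the carbonyl group can meet the two ends of the diene in two ways, and two bonds form in each. On the meta paths C3-C8 and C4-O6 form, as in `C/[CH:4]=[CH:1]/[CH:2]=[CH2:3].c1coc(C[CH:8]=[O:6])n1>>C[C@H:4]1[CH:1]=[CH:2][CH2:3][C@H:8](Cc2ncco2)[O:6]1`. On the ortho paths C4-C8 and C3-O6 form, as in `C/[CH:4]=[CH:1]/[CH:2]=[CH2:3].c1coc(C[CH:8]=[O:6])n1>>C[C@H:4]1[CH:1]=[CH:2][CH2:3][O:6][C@@H:8]1Cc1ncco1`. The ortho paths make neighbours of C4 and C8, the two carbons with substituents, and the meta paths put O6 next to C4. Either way the product holds a ring of six atoms with one oxygen in it.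

Each way round goes by two names, exo and endo, with the same bonds forming and a different stereoisomer at the end. Exo meta gives `C[C@H:4]1[CH:1]=[CH:2][CH2:3][C@H:8](Cc2ncco2)[O:6]1` and endo meta gives `C[C@@H:4]1[CH:1]=[CH:2][CH2:3][C@H:8](Cc2ncco2)[O:6]1`. Exo ortho gives `C[C@H:4]1[CH:1]=[CH:2][CH2:3][O:6][C@@H:8]1Cc1ncco1` and endo ortho gives `C[C@H:4]1[CH:1]=[CH:2][CH2:3][O:6][C@H:8]1Cc1ncco1`. The rest of the diene has to shift as well. On every path C1-C2 rises to a double bond, C2-C3 and C1-C4 drop to single bonds, and C8-O6 drops to a single bond. At each transition state the reacting atoms form a ring of six atoms.

Here is what a forecaster reasoned from the structures alone. The forecaster reasoned that the methyl donor on C4 would push the largest occupied-orbital amplitude to C3. It thought that C8 would be the electrophilic end of the carbonyl group and O6 the nucleophilic end. The forecaster judged that the best match would join C3 to C8 and leave O6 to bond to C4, and it expected that both ortho paths would lie above the meta paths. The forecaster reasoned that the oxazole ring would find contact with the diene in an endo arrangement. It expected that endo would lie slightly below exo within each pair of paths.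

What follows is electronic energy at ωB97M-V/def2-TZVP on geometries from B3LYP-D3(BJ)/def2-SVP in the gas phase, with each barrier counted from the separated molecules, wherever nothing else is named. The blind forecast that the barriers would rise in the order the endo meta path, the exo meta path, the endo ortho path and the exo ortho path holds: in rising order of the barrier in electronic energy above the separated molecules at ωB97M-V/def2-TZVP//B3LYP-D3(BJ)/def2-SVP in the gas phase: the endo meta path, 19.1 kcal/mol; the exo meta path, 20.3 kcal/mol; the endo ortho path, 22.9 kcal/mol; the exo ortho path, 25.2 kcal/mol.

Look closely at the two meta paths: the barrier in electronic energy above the separated molecules at ωB97M-V/def2-TZVP//B3LYP-D3(BJ)/def2-SVP in the gas phase of the exo meta path lies 1.2 kcal/mol above that of the endo meta path. The endo meta path is favoured over the exo meta path, of the paths computed. Across the two endo paths, the barrier in electronic energy above the separated molecules at ωB97M-V/def2-TZVP//B3LYP-D3(BJ)/def2-SVP in the gas phase of the endo meta path lies 3.8 kcal/mol below that of the endo ortho path. The four paths span a range of 6.1 kcal/mol between the lowest and the highest value of the barrier in electronic energy above the separated molecules at ωB97M-V/def2-TZVP//B3LYP-D3(BJ)/def2-SVP in the gas phase in the series.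

How far have the bonds come at the transition states? Bond orders are Wiberg bond orders in the IAO basis, at B3LYP-D3(BJ)/def2-SVP. The transition state is central in all four paths. Take the meta paths in turn. C3-C8 has made 50% of its change in bond order at the transition state of the endo meta path, and C4-O6 has made 32% of its change in bond order. At the transition state of the endo meta path, C4-O6 is less advanced than C3-C8. On its exo partner, C3-C8 has made 50% of its change in bond order at the transition state of the exo meta path, and C4-O6 has made 32% of its change in bond order. Now the ortho paths. C4-C8 has made 48% of its change in bond order at the transition state of the endo ortho path, and C3-O6 has made 39% of its change in bond order. C4-C8 has made 46% of its change in bond order at the transition state of the exo ortho path, and C3-O6 has made 39% of its change in bond order.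

How evenly do the two forming bonds move on each path? In rising order of the synchronicity at the transition state: the endo meta path, 0.77, and the exo meta path, 0.79, about the same; the endo ortho path, 0.90, and the exo ortho path, 0.91, about the same.

A second set of barriers comes from the geometry calculation itself. The endo meta path has a barrier on the endo meta path of 14.1 kcal/mol in electronic energy above the separated molecules at B3LYP-D3(BJ)/def2-SVP in the gas phase, and the exo meta path has a barrier on the exo meta path of 14.3 kcal/mol in electronic energy above the separated molecules at B3LYP-D3(BJ)/def2-SVP in the gas phase. The endo ortho path has a barrier on the endo ortho path of 17.8 kcal/mol in electronic energy above the separated molecules at B3LYP-D3(BJ)/def2-SVP in the gas phase, and the exo ortho path has a barrier on the exo ortho path of 18.6 kcal/mol in electronic energy above the separated molecules at B3LYP-D3(BJ)/def2-SVP in the gas phase.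

Now the products. In rising order of the reaction energy in electronic energy between the separate, relaxed molecules of the two sides at ωB97M-V/def2-TZVP//B3LYP-D3(BJ)/def2-SVP in the gas phase: the endo meta path, -30.3 kcal/mol, and the exo meta path, -29.8 kcal/mol, about the same; the endo ortho path, -28.0 kcal/mol, and the exo ortho path, -27.4 kcal/mol, about the same.

Does the reaction energy go along with the barrier here?

Among the four paths, in every pair that differs in both, the lower barrier in electronic energy above the separated molecules at ωB97M-V/def2-TZVP//B3LYP-D3(BJ)/def2-SVP in the gas phase goes with the lower reaction energy between the separate, relaxed molecules of the two sides; in two further pairs the barrier differs though the reaction energy does not.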